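Student: The same allyl vinyl ether can fold into a boat or a chair on its way to the aldehyde, so which shape has which barrier, and what sets the two apart?

Tutor: Start with what the drawing tells you. The reactant is `N#C/[CH:3]=[CH:8]\[CH2:2][O:5][CH:4]=[CH2:9]`. A cyano group sits on C3, at one end of the chain of reacting atoms. C3 is double-bonded to C8, and C8 carries the methylene carbon C2. C2 is bonded to the ether oxygen O5, which is bonded to C4, and C4 is double-bonded to the unsubstituted methylene end C9. The whole change is `N#C/[CH:3]=[CH:8]\[CH2:2][O:5][CH:4]=[CH2:9]>>N#C[C@@H:3]([CH2:9][CH:4]=[O:5])[CH:8]=[CH2:2]`. C9-C3 forms. O5-C2 breaks. C4-O5 rises to a double bond and becomes the aldehyde group, and C2-C8 rises to a double bond as well. C9-C4 drops to a single bond, and C8-C3 drops to a single bond. The bonds that change are identical on both paths, and in each the reacting atoms form a ring of six atoms at the transition state. The fork lies in the shape of that ring. As drawn, the boat leads to `[CH2:2]=[CH:8][C@@H:3](C#N)[CH2:9][CH:4]=[O:5]`, the chair to `[CH2:2]=[CH:8][C@H:3](C#N)[CH2:9][CH:4]=[O:5]`, but these two are mirror images, and since the reactant is achiral, each path gives both.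

Now, what would one say from the structures alone? The forecaster reasoned that a six-membered ring of this kind should do best as a chair, because the chair would keep the forming and breaking bonds staggered. The boat was expected to eclipse its two fragments and to set their pi systems face to face. The forecaster judged that the cyano group, thin and rod-like, would sit in the chair without much penalty. It reasoned that the cyano group would stabilise both shapes about equally. The forecaster expected that the chair path would have the lower barrier, and that the gap should be somewhat reduced by the thinness of the only substituent.

A word on conventions: what follows is electronic energy at ωB97M-V/def2-TZVP on geometries from B3LYP-D3(BJ)/def2-SVP in the gas phase wherever nothing else is named, with each barrier counted from the reactant at its lowest located minimum. On the question of which shape, the blind forecast that the chair path would have the lower barrier holds: the barrier in electronic energy above the reactant at its lowest located minimum at ωB97M-V/def2-TZVP//B3LYP-D3(BJ)/def2-SVP in the gas phase on the boat path, 41.1 kcal/mol, is higher than that on the chair path, 34.9 kcal/mol. The blind forecast of 3.5 kcal/mol for the gap by which the chair path would lie below the other, both barriers taken in electronic energy above the reactant at its lowest located minimum at ωB97M-V/def2-TZVP//B3LYP-D3(BJ)/def2-SVP in the gas phase, came out 2.7 kcal/mol too small.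

The difference itself is worth having by heart: the barrier in electronic energy above the reactant at its lowest located minimum at ωB97M-V/def2-TZVP//B3LYP-D3(BJ)/def2-SVP in the gas phase of the chair path lies 6.2 kcal/mol below that of the boat path. As a verdict, the chair path is favoured over the boat path, of the paths computed.

What about the far side of the path? There, the reaction energy in electronic energy between the separate, relaxed molecules of the two sides at ωB97M-V/def2-TZVP//B3LYP-D3(BJ)/def2-SVP in the gas phase on the boat path, -14.2 kcal/mol, and that on the chair path, -14.7 kcal/mol, are about the same. Enantiomers are equal in energy, so the small gap can only come from the conformers computed.

Next look inside the two transition states. For what follows, the charges are IAO charges and the bond orders are of Wiberg's kind, in the IAO basis, at B3LYP-D3(BJ)/def2-SVP. As to position along the path, the transition state is central in both paths. Within the boat ring, O5-C2 is further along than C9-C3 at the boat transition state, and at the chair transition state, O5-C2 is further along than C9-C3. Many features are shared: the two paths are about the same in the share of its change in bond order that C9-C3 has made, the charge on C9, the charge on O5, the charge on C2 and the charge on C3, all at the transition state. The ether bond is where a contrast appears: the share of its change in bond order that O5-C2 has made at the boat transition state, 63%, is larger than that at the chair transition state, 57%.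

Finally, a look at the barriers from the geometry's own method: the barrier in electronic energy above the reactant at its lowest located minimum at B3LYP-D3(BJ)/def2-SVP in the gas phase on the chair path, 29.2 kcal/mol, is lower than that on the boat path, 34.1 kcal/mol.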